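`COC(=O)[N-:7]/[N+:6](C)=[N:9]/C.C[C:2]#[C:3]C(F)(F)F`

Two new bonds have to be made here, N9-C2 and N7-C3, and no bond breaks outright. Both close in the same step, as the reaction is drawn: `COC(=O)[N-:7]/[N+:6](C)=[N:9]/C.C[C:2]#[C:3]C(F)(F)F>>COC(=O)[N:7]1[N:6](C)[N:9](C)[C:2](C)=[C:3]1C(F)(F)F`. N9-N6 drops to a single bond, and C2-C3 goes from a triple to a double bond.

One starting molecule, `C/[N:9]=[N+:6](\C)[N-:7]C(=O)OC`, is a chain of three nitrogens. N7 stands at one end. It carries the formal negative charge and a methoxycarbonyl group, the methyl ester of a carbamate. N6 stands in the middle, with the formal positive charge and a methyl group. N9 stands at the other end, double-bonded to N6, and it too carries a methyl group.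

The other starting molecule, `C[C:2]#[C:3]C(F)(F)F`, is a chain of four carbons with its triple bond in the middle. C2 bears a methyl group, and C3 bears a trifluoromethyl group. The two ends of the triple bond are therefore different, and the drawing pairs them in one particular way: N9, with its methyl group, goes to C2, and N7, with its ester group, goes to C3.

The product, `COC(=O)[N:7]1[C:3](C(F)(F)F)=[C:2](C)[N:9](C)[N:6]1C`, is a neutral ring of five atoms, three nitrogens and two carbons. Going round it, the atoms run N7, N6, N9, C2, C3 and back to N7. Every group stays on the atom that brought it. The ester group is on N7, and methyl groups are on N6, N9 and C2. The trifluoromethyl group is on C3, so it stands on the ring atom next to the one with the ester group. The one double bond left in the ring lies between the two carbons.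

A card of this reaction's class is counted over 36 reactions that we have computed ourselves, each with a path that joins its two ends; each is, as drawn, a 1,3-dipolar cycloaddition of an azimine to an alkyne; all of them pair an azimine with an internal alkyne or ethyne. At ωB97M-V/def2-TZVP//B3LYP-D3(BJ)/def2-SVP in the gas phase, all energies are electronic; a barrier counts from the separated molecules. The card's median barrier is 13.7 kcal/mol, and eight of ten of its barriers lie between 8.0 kcal/mol and 21.5 kcal/mol. How far such an estimate carries, the members show: left out in turn and given the median of the others, they are missed by 3.5 kcal/mol on the mean; for 53% of them the estimate lies within two kcal/mol. Made without this reaction, the estimate is 13.8 kcal/mol. Computed for this reaction itself, the barrier is 13.5 kcal/mol. Against the card's middle eight tenths this barrier lies inside the span. The estimate is 0.3 kcal/mol too high; this miss is smaller than the card's mean error, 3.5 kcal/mol. At the saddle point, for N9-C2 the card's middle eight tenths run from 2.08 Å to 2.20 Å, the card's estimate is 2.15 Å, the calculated length 2.17 Å; for N7-C3 the card's middle eight tenths run from 2.12 Å to 2.22 Å, the card's estimate is 2.19 Å, the calculated length 2.15 Å. Judged by how far the bond changes have come, the transition state is early.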